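How high is the barrier of this step, and how long are its two new bonds at the saddle point: `c1c(NC(/[CH:2]=[CH:6]/c2c3ccccc3ccc2)=O)cc2OCCOc2c1.[CH:7]1=[CH:8][CH:9]=[CH:3]C1>>c1(c2ccccc2ccc1)[C@@H:6]1[C@H:2]([C@@H:3]2C[C@H:7]1[CH:8]=[CH:9]2)C(Nc1cc2c(cc1)OCCO2)=O`?

On seeing these structures, the forecaster thought that both new bonds would develop in one transition state, but that they need not develop equally. The forecaster was shown the structures, the changing bonds, the method and what was asked, but no number. The drawing shows a Diels-Alder reaction.

Let us read the drawing together. C6-C7 and C2-C3 are the bonds that form. C2 bears the amide carbonyl and C6 bears the naphthyl group.

Now follow the reasoning on the lengths. The forecaster reasoned that the nitrogen lone pair and the benzodioxane ring would feed into the amide carbonyl, and that C6 would gain only weak activation. It argued that the naphthyl group would conjugate strongly with the alkene, so that bonding at C2 would leave benzylic stabilisation developing at C6. The peri hydrogen of that group should also hinder the approach of the diene at C6. The forecaster concluded that C2-C3 would be the shorter of the two new bonds at the saddle point.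

The barrier was weighed next. The forecaster reasoned that a reactive, pre-organised diene would favour a low value. It argued that a disubstituted, weakly activated substrate giving up its conjugation with the naphthyl group would push the value up. The forecaster assumed that dispersion contacts between the diene and the large aromatic group or the amide would offset part of that.

Now we can turn to the calculation. The origin of energies and coordinates is the neural network potential OrbMol v2. The potential aims to copy ωB97M-V/def2-TZVPD. Energies and geometries both carry a correction from a small network taught on similar steps at the potential's target DFT level. Gas-phase electronic energy is meant, measured from the separate molecules. For this step the calculation returns a 13.2 kcal/mol barrier. The blind guess of 15.0 kcal/mol for the barrier lies 1.8 kcal/mol over the calculated value. The overall balance of the step is a reaction energy that comes to -25.7 kcal/mol, between the separated, relaxed molecules of both sides. One initial conformer underlies the barrier.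

Next, look inside the saddle point. C2-C6 is drawn double in the substrate and single in the product. C7-C8 and C9-C3 are drawn double in the cyclopentadiene, and in the product C8-C9 is the double bond. GFN2-xTB yielded both the charges and the Wiberg bond orders. The two new bonds show a C6-C7 bond order of 0.35 in the transition structure and a C2-C3 bond order of 0.31. The alkene of the substrate shows a C2-C6 bond order of 1.42. Around the diene the computation gives a C7-C8 bond order of 1.45, a C8-C9 bond order of 1.41 and a C9-C3 bond order of 1.46. Between the partners, the cyclopentadiene has given up electron density at the transition state, and the substrate has taken up electron density at the transition state.

That brings us to your second question. The finished bonds give a yardstick, with C6-C7 measuring 1.57 Å at the path's end and C2-C3 measuring 1.57 Å at the path's end. Against that yardstick, the computed saddle point shows a C6-C7 separation of 2.15 Å at the transition state. The guess of 2.30 Å for C6-C7 is 0.15 Å longer than the calculated value. For the other new bond, the same structure has C2-C3 of length 2.24 Å in the transition state. The forecast of 2.21 Å for C2-C3 is 0.03 Å shorter than the calculated value. The guess that C2-C3 would be the shorter new bond did not hold, as C6-C7 is the shorter one at this saddle point. The carbonyl group on the alkene lies under the diene (endo), and the other approach is not told here.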